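Two bonds have to be made in `CC(=O)[CH:6]=[N+:3]=[N-:8].CC[CH:5]=[S:7]>>CC[C@@H:5]1[N:8]=[N:3][C@@H:6](C(C)=O)[S:7]1`: C6-S7 forms, and N8-C5 forms. The step drawn here, read from left to right, is a 1,3-dipolar cycloaddition of a diazo compound to a thiocarbonyl group. Two drawn double bonds give up their second bond and stay in place as links: C6-N3 drops to a single bond, and S7-C5 drops to a single bond. No bond is drawn as broken outright. The diazo compound, `CC(=O)[CH:6]=[N+:3]=[N-:8]`, offers a chain of three atoms, C6, N3 and N8, joined by two drawn double bonds. N3 carries a formal positive charge and N8 a formal negative charge. C6 bears one hydrogen and an acetyl group. The thiocarbonyl compound, `CC[CH:5]=[S:7]`, is neutral and offers two atoms, C5 and S7, joined by a drawn double bond. C5 bears one hydrogen and an ethyl group, and S7 bears nothing further. The two new bonds link the ends of the chain of three to the two atoms of the thiocarbonyl group: the carbon end C6 goes to sulfur, and the nitrogen end N8 goes to carbon. N3-N8 is drawn as a double bond on both sides of the arrow. The acetyl group and the ethyl group are drawn unchanged on both sides as well. What is new in `CC[C@@H:5]1[N:8]=[N:3][C@@H:6](C(C)=O)[S:7]1` is a neutral five-membered ring containing one sulfur and two adjacent nitrogens. C5 now bears the ethyl group, a hydrogen, N8 and S7, while C6 bears the acetyl group, a hydrogen, N3 and S7, and both carbons are drawn as stereocentres. Barriers from the separated molecules, in electronic energy, in the gas phase, on geometries optimised at B3LYP-D3(BJ)/def2-SVP. This step's barrier is 5.0 kcal/mol at B3LYP-D3(BJ)/def2-SVP and 8.1 kcal/mol at B3LYP-D3(BJ)/def2-TZVP: it moves by +3.1 kcal/mol. Its class, 34 steps computed alike, has a median of +3.1 kcal/mol for that change, with eight of ten from +2.2 kcal/mol to +4.0 kcal/mol: this step lies inside that span. A next step of this class computed alike: its barrier at B3LYP-D3(BJ)/def2-SVP plus the class's median, give or take 0.9 kcal/mol, is what to expect at B3LYP-D3(BJ)/def2-TZVP: it held in eight of ten or more of these steps. On this step itself 5.0 kcal/mol with the median added gives 8.1 kcal/mol, 0.0 kcal/mol from the 8.1 kcal/mol at B3LYP-D3(BJ)/def2-TZVP: within that allowance; with nothing added the two barriers lie 3.1 kcal/mol apart; this step is one of the 34 steps counted.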